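At the reactant end of the path, before any bond has started to change, there are two molecules and no bond joins them: the azide `N#Cc1ccc([N:4]=[N+:3]=[N-:8])cc1` and the alkene `C[C:2]([N+](=O)[O-])=[CH2:9]`. The azide is a chain of three nitrogens attached to a benzene ring. N4 is the nitrogen bonded to the ring. N3 is the middle nitrogen and carries the formal positive charge. N8 is the end nitrogen and carries the formal negative charge. The alkene has its double bond between C2 and C9. C9 is a methylene end with two hydrogens, and C2 carries a methyl group and a nitro group, so it has no hydrogen at all. Written from one end of the step to the other, the change is `N#Cc1ccc([N:4]=[N+:3]=[N-:8])cc1.C[C:2]([N+](=O)[O-])=[CH2:9]>>C[C@@:2]1([N+](=O)[O-])[N:8]=[N:3][N:4](c2ccc(C#N)cc2)[CH2:9]1`.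

As drawn, from left to right, this step is a 1,3-dipolar cycloaddition of an azide to an alkene.

Now read the two sides against each other, atom by atom. The methylene carbon C9 ends up bonded to N4, the nitrogen that carries the benzene ring: N4-C9 is a new bond. The substituted carbon C2 ends up bonded to the end nitrogen: N8-C2 is the other new bond. Those are the two bonds that form, and as drawn no bond breaks outright. N4-N3 drops to a single bond, and C9-C2 drops to a single bond. Walking round the product `C[C@@:2]1([N+](=O)[O-])[N:8]=[N:3][N:4](c2ccc(C#N)cc2)[CH2:9]1`, the chain of atoms runs from C2 to N8, on to N3 and N4, then to C9 and back to C2.

Next, what the reacting atoms bear. N4 carries the benzene ring, and the cyano group stands on the ring carbon across from the one bonded to N4. N3 and N8 carry no substituent. C9 carries its two hydrogens and nothing else. C2 carries both the methyl group and the nitro group, and those two stay on it through the step. In the product, C2 has four different neighbours, namely the methyl carbon, the nitro nitrogen, N8 and C9, and it is drawn with one definite configuration. At the saddle point, the reacting atoms N4, N3, N8, C2 and C9 form a ring of five atoms.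

At B3LYP-D3(BJ)/def2-SVP in the gas phase: electronic energies, counted from the complex of the two partners; a bond's progress is the share made of its change in Wiberg bond order between the path's two ends. The barrier comes to 19.4 kcal/mol, the reaction energy to -19.9 kcal/mol. At the saddle point N4-C9 measures 2.07 Å (bond order 0.37) and N8-C2 measures 2.20 Å (bond order 0.31). At the saddle point the two forming bonds have come 35% of their way on the mean; its class, 434 steps computed alike, has a median of 35%, with eight of ten from 26% to 39%: this step lies inside that span. Of these steps the half with a reaction energy of -21.0 kcal/mol or under has its saddle points at a median of 34%, the other half at 37%: in this class the bonds have come less far at the saddle points of the more downhill steps; this step is of the less downhill half. Three classes computed alike, in the order of their median reaction energies, each with that median and with the median of how far the bonds have come at its saddle points: a Diels-Alder reaction, 3,848 steps: -34.9 kcal/mol, 35%; this step's class, 434 steps: -21.0 kcal/mol, 35%; a Diels-Alder reaction of an azine with an alkene, 210 steps: -7.0 kcal/mol, 42%. In this step's class the bonds have come within 9 points of the class's median in eight of ten or more of the steps: so much to allow for on a next step of the class; less far the more downhill that next step is. At the more reliable ωB97M-V/def2-TZVP the median reaction energy for the Diels-Alder reaction of an azine with an alkene would be about -13 kcal/mol in place of -7.0 kcal/mol.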